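`CC[C:9]([CH:6]=[CH2:8])=[CH2:4].CC(=O)/[CH:3]=[CH:5]/Cl`

Look at the ring of six reacting atoms in which the bonds change: C4, C9, C6 and C8 come from the diene `CC[C:9]([CH:6]=[CH2:8])=[CH2:4]`, and C3 and C5 come from the dienophile `CC(=O)/[CH:3]=[CH:5]/Cl`. The ethyl group stands on C9, the acetyl group on C3 and the chlorine on C5. Two new bonds close this ring, and you can pair the ends in two ways. What are the two pairings? One is called meta: `CC[C:9]([CH:6]=[CH2:8])=[CH2:4].CC(=O)/[CH:3]=[CH:5]/Cl>>CC[C:9]1=[CH:6][CH2:8][C@@H:5](Cl)[C@H:3](C(C)=O)[CH2:4]1`. Here C8-C5 forms and C4-C3 forms. The other is called para: `CC[C:9]([CH:6]=[CH2:8])=[CH2:4].CC(=O)/[CH:3]=[CH:5]/Cl>>CC[C:9]1=[CH:6][CH2:8][C@@H:3](C(C)=O)[C@H:5](Cl)[CH2:4]1`. Here C8-C3 forms and C4-C5 forms. On either pairing, C6-C9 rises to a double bond, while C8-C6, C9-C4 and C5-C3 each drop to a single bond. Each pairing comes in an exo and an endo shape, and that gives you four paths.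

So what is open? How far have the new bonds come at each transition state? How high is each barrier? Do the pairing and the shape separate the paths?

One convention for what comes next: bond orders are Wiberg bond orders in the IAO basis and charges are IAO charges, at B3LYP-D3(BJ)/def2-SVP. Begin with exo meta: the two forming bonds have made 34% of their change in bond order on average at the transition state of the exo meta path, with a synchronicity of 0.80 at the transition state of the exo meta path. A second convention, for the energies: unless something else is named, an energy here is an electronic energy at ωB97M-V/def2-TZVP on geometries from B3LYP-D3(BJ)/def2-SVP in the gas phase and a barrier is counted from the separated molecules. The climb to this saddle point comes out as a 17.5 kcal/mol barrier in electronic energy above the separated molecules at ωB97M-V/def2-TZVP//B3LYP-D3(BJ)/def2-SVP in the gas phase on the exo meta path.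

Now turn to endo para, where the two forming bonds have made 34% of their change in bond order on average at the transition state of the endo para path, with a synchronicity of 0.66 at the transition state of the endo para path. The calculation finds a 16.1 kcal/mol barrier in electronic energy above the separated molecules at ωB97M-V/def2-TZVP//B3LYP-D3(BJ)/def2-SVP in the gas phase on the endo para path.

What about endo meta? Here the two forming bonds have made 36% of their change in bond order on average at the transition state of the endo meta path, with a synchronicity of 0.73 at the transition state of the endo meta path. For this climb you get a 16.2 kcal/mol barrier in electronic energy above the separated molecules at ωB97M-V/def2-TZVP//B3LYP-D3(BJ)/def2-SVP in the gas phase on the endo meta path.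

That leaves exo para, where the two forming bonds have made 35% of their change in bond order on average at the transition state of the exo para path, with a synchronicity of 0.76 at the transition state of the exo para path. Its saddle point comes with a 16.9 kcal/mol barrier in electronic energy above the separated molecules at ωB97M-V/def2-TZVP//B3LYP-D3(BJ)/def2-SVP in the gas phase on the exo para path.

All four are now on the common zero, and they cover a range of 1.4 kcal/mol between the lowest and the highest value of the barrier in electronic energy above the separated molecules at ωB97M-V/def2-TZVP//B3LYP-D3(BJ)/def2-SVP in the gas phase in the series. Put the two endo paths side by side: the barrier in electronic energy above the separated molecules at ωB97M-V/def2-TZVP//B3LYP-D3(BJ)/def2-SVP in the gas phase of the endo meta path and that of the endo para path lie 0.1 kcal/mol apart, which counts as about the same. On the verdict, the endo para path and the endo meta path lie too close to name a winner.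

Does the shape separate the paths within one pairing? For the meta pairing, the barrier in electronic energy above the separated molecules at ωB97M-V/def2-TZVP//B3LYP-D3(BJ)/def2-SVP in the gas phase on the endo meta path, 16.2 kcal/mol, is lower than that on the exo meta path, 17.5 kcal/mol. For the para pairing, the barrier in electronic energy above the separated molecules at ωB97M-V/def2-TZVP//B3LYP-D3(BJ)/def2-SVP in the gas phase on the endo para path, 16.1 kcal/mol, and that on the exo para path, 16.9 kcal/mol, are about the same. And the two exo paths? Here the barrier in electronic energy above the separated molecules at ωB97M-V/def2-TZVP//B3LYP-D3(BJ)/def2-SVP in the gas phase on the exo para path, 16.9 kcal/mol, and that on the exo meta path, 17.5 kcal/mol, are about the same.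

Where do these saddle points lie along the path? In the calculation, the transition state is early in all four paths. Which new bond has come further at endo para and exo para? The answer for the first is that at the transition state of the endo para path, C8-C3 is less advanced than C4-C5, and for the second that at the transition state of the exo para path, C8-C3 is less advanced than C4-C5. And at endo meta? Here at the transition state of the endo meta path, C4-C3 is less advanced than C8-C5.

Finally, what about the products? Taken path by path, in rising order of the reaction energy in electronic energy between the separate, relaxed molecules of the two sides at ωB97M-V/def2-TZVP//B3LYP-D3(BJ)/def2-SVP in the gas phase: the endo meta path, -49.3 kcal/mol, and the endo para path, -49.3 kcal/mol, and the exo meta path, -49.3 kcal/mol, and the exo para path, -49.3 kcal/mol, about the same.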